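In `O=C/[CH:3]=[CH:6]/[O:8][CH2:9][CH:5]=[CH2:2]` an aldehyde group sits on C3, one end of the C3-C6 double bond, and C6 carries the ether oxygen O8. O8 is joined through the methylene carbon C9 to the vinyl group made of C5 and C2. In the product `O=C[C@H:3]([CH2:2][CH:5]=[CH2:9])[CH:6]=[O:8]` C3 is a saturated carbon that bears two aldehyde groups and an allyl chain. To get there, C3-C2 forms and O8-C9 breaks. C6-O8 rises to a double bond and C9-C5 rises to a double bond, whereas C3-C6 drops to a single bond and C5-C2 drops to a single bond. At the saddle point the reacting atoms form a ring of six atoms in a chair shape, with the carbonyl of the aldehyde group on C3 s-trans to the reacting C3-C6 double bond.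

The forecaster reasoned that the aldehyde on C3 is conjugated with the enol ether in the reactant and stabilises it. It reasoned that this conjugation would be lost in the product, so the reaction should release less energy than the unsubstituted parent rearrangement. For the barrier, the forecaster argued that the aldehyde on C3 would help to take up the electron density arriving at that carbon. The barrier was therefore expected to lie somewhat under that of the parent.

For the energies, the level is ωB97M-V/def2-TZVP//B3LYP-D3(BJ)/def2-SVP in the gas phase and the energies are given in electronic energy, unless something else is named; a barrier is counted from the reactant at its lowest located minimum. The climb to the saddle point comes out as a barrier in electronic energy above the reactant at its lowest located minimum at ωB97M-V/def2-TZVP//B3LYP-D3(BJ)/def2-SVP in the gas phase that comes to 33.5 kcal/mol. The blind forecast of 28.0 kcal/mol for the barrier in electronic energy above the reactant at its lowest located minimum at ωB97M-V/def2-TZVP//B3LYP-D3(BJ)/def2-SVP in the gas phase lies 5.5 kcal/mol under the calculated value. For the balance of the two sides, the blind forecast of -12.0 kcal/mol for the reaction energy in electronic energy between the separate, relaxed molecules of the two sides at ωB97M-V/def2-TZVP//B3LYP-D3(BJ)/def2-SVP in the gas phase lies 0.9 kcal/mol under the calculated value and counts as a hit.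

The same saddle point carries other numbers once the kind of energy is changed. With the vibrations at rest included, going from electronic energy to electronic energy with zero-point energy at B3LYP-D3(BJ)/def2-SVP in the gas phase lowers the barrier, counted from the reactant at its lowest located minimum, by 1.7 kcal/mol. Next, going from electronic energy to enthalpy at B3LYP-D3(BJ)/def2-SVP in the gas phase lowers the barrier, counted from the reactant at its lowest located minimum, by 2.1 kcal/mol. The harmonic free energy yields a barrier in free energy (harmonic, 1 atm) above the reactant at its lowest located minimum at ωB97M-V/def2-TZVP//B3LYP-D3(BJ)/def2-SVP in the gas phase that comes to 32.7 kcal/mol. Treating the low modes separately leads to a barrier in free energy (low modes after Grimme, 1 atm) above the reactant at its lowest located minimum at ωB97M-V/def2-TZVP//B3LYP-D3(BJ)/def2-SVP in the gas phase that comes to 32.3 kcal/mol. The standard state of a free energy for dissolved species fixes the concentration to which each species is referred, in place of a reference pressure of the gas. With that change the result is a barrier in free energy (low modes after Grimme, 1 M) above the reactant at its lowest located minimum at ωB97M-V/def2-TZVP//B3LYP-D3(BJ)/def2-SVP in the gas phase that comes to 32.3 kcal/mol.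

The geometries can also be kept while the level is exchanged: the barrier in electronic energy above the reactant at its lowest located minimum in the gas phase, always with the saddle point and the minima on both sides as optimised at B3LYP-D3(BJ)/def2-SVP, comes to 29.5 kcal/mol at B3LYP-D3(BJ)/def2-SVP, 30.4 kcal/mol at B3LYP/6-31G(d), 26.4 kcal/mol at B3LYP-D3(BJ)/def2-TZVP, 32.8 kcal/mol at PBE0-D3(BJ)/def2-SVP and 33.5 kcal/mol at ωB97M-V/def2-TZVP. Against the level of the geometry itself, set against B3LYP-D3(BJ)/def2-SVP, B3LYP-D3(BJ)/def2-TZVP//B3LYP-D3(BJ)/def2-SVP lowers the barrier, counted from the reactant at its lowest located minimum, by 3.1 kcal/mol, both in electronic energy in the gas phase. With the other functional, set against B3LYP-D3(BJ)/def2-SVP, PBE0-D3(BJ)/def2-SVP//B3LYP-D3(BJ)/def2-SVP raises the barrier, counted from the reactant at its lowest located minimum, by 3.3 kcal/mol, both in electronic energy in the gas phase.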